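Which bonds have to be made and broken in `C=[C-:5][N+:7]([C:6](=C)C)=[C:1](C)C>>C=[C:5]([C:6](=C)C)[N:7]=[C:1](C)C`? C5-C6 has to form, and C6-N7 has to break.

A carbon-carbon bond forms and a carbon-nitrogen bond breaks: this pattern the step shares with the other members of its class, steps that start from one molecule, all from a public data set, all recomputed at one level. The sorting looks at the changing bonds and at which of them share an atom, at nothing beyond in the molecule; the members hold up to 10 non-hydrogen atoms.

What is the reactant? It is one open-chain molecule of eight carbon atoms and one nitrogen atom, neutral as a whole and drawn with two formal charges. The negative charge stands on C5 and the positive charge on N7, and these two atoms are bonded to each other.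

What does each reacting atom bear in the reactant? C5 carries a double bond to a methylene end, and N7 is its other neighbour. N7 carries three carbons, C5, C6 and C1, with a double bond to C1. C6 carries a double bond to a second methylene end, a methyl group and N7. C1 carries two methyl groups.

What is new in the product? The new bond C5-C6 joins the two carbons that carry the methylene ends, and each of those carbons keeps its double bond. C5 now bears three neighbours: its methylene end, C6 and N7. N7 now bears two carbons, C5 and C1, and both formal charges are gone.

Both barriers count from the minimum at the reactant end of the path, at B3LYP-D3(BJ)/def2-SVP, with geometries and harmonic frequencies of that level, as an ideal gas at 298.15 K and 1 atm; in this class one molecule passes through the saddle point. A free energy of activation holds more than the electronic barrier: the changes in zero-point energy and thermal enthalpy, and the entropy change times minus the temperature. This step's barrier goes from 28.3 kcal/mol in electronic energy to 26.3 kcal/mol in free energy: by -2.0 kcal/mol. -1.6 kcal/mol is the median correction over 135 of the class's steps, and -3.1 kcal/mol to -0.2 kcal/mol holds four in five of them; the step told here lies inside that range. To estimate a further step of this class, take 1.6 kcal/mol off its electronic barrier and expect to be within 1.5 kcal/mol, as for at least four in five counted steps. On this step the rule predicts 26.7 kcal/mol, the calculation finds 26.3 kcal/mol, 0.4 kcal/mol away, inside the margin.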